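Two new bonds have to be made on the way across `COC(=O)C[N+:5](=[CH2:4])[O-:3].COC(=O)OC[C:8]#[CH:2]>>COC(=O)C[N:5]1[CH2:4][C:8](COC(=O)OC)=[CH:2][O:3]1`: C4-C8 and O3-C2. Nothing is drawn as breaking outright. C4-N5 drops to a single bond, and C8-C2 goes from a triple bond to a double bond. As drawn, from left to right, this step is a 1,3-dipolar cycloaddition of a nitrone to an alkyne.

What I look at on the drawing is where each atom ends up. C4 is the methylene end of the nitrone, and O3 is the oxygen on N5. N5 also carries the methylene that leads to the ester group. On the alkyne, C2 bears a hydrogen, and C8 carries the methylene with the methyl carbonate group. The product is a five-membered ring of N5, C4, C8, C2 and O3, with the carbonate arm on C8. At the saddle point the reacting atoms form a ring of five atoms.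

How high is the barrier to reach that point, and what is the energy of the whole step? And how far do those numbers differ from one level to another?

The saddle point and the minima on both sides were optimised at B3LYP-D3(BJ)/def2-SVP, and every other level is a single point on those structures. Here the level is B3LYP-D3(BJ)/def2-SVP in the gas phase, energies are told in electronic energy and a barrier is measured from the separated molecules, save where something else is named. The climb to the saddle point comes to a barrier of 3.7 kcal/mol above the separated molecules, in electronic energy at B3LYP-D3(BJ)/def2-SVP in the gas phase. For the whole step the calculation gives a reaction energy of -57.2 kcal/mol between the separate, relaxed molecules of the two sides, in electronic energy at B3LYP-D3(BJ)/def2-SVP in the gas phase.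

Now hold the basis set as it stands. The next level has a barrier of 11.2 kcal/mol above the separated molecules, in electronic energy at B3LYP/def2-SVP//B3LYP-D3(BJ)/def2-SVP in the gas phase. The step as a whole comes out at a reaction energy of -48.5 kcal/mol between the separate, relaxed molecules of the two sides, in electronic energy at B3LYP/def2-SVP//B3LYP-D3(BJ)/def2-SVP in the gas phase. With B3LYP-D3(BJ)/def2-SVP as the reference, B3LYP/def2-SVP//B3LYP-D3(BJ)/def2-SVP gives a barrier, counted from the separated molecules, that is 7.5 kcal/mol higher, in electronic energy in the gas phase.

Next the basis set changes. This brings a barrier of 9.3 kcal/mol above the separated molecules, in electronic energy at B3LYP-D3(BJ)/def2-TZVP//B3LYP-D3(BJ)/def2-SVP in the gas phase. Beside it stands a reaction energy of -47.6 kcal/mol between the separate, relaxed molecules of the two sides, in electronic energy at B3LYP-D3(BJ)/def2-TZVP//B3LYP-D3(BJ)/def2-SVP in the gas phase. With B3LYP-D3(BJ)/def2-SVP as the reference, B3LYP-D3(BJ)/def2-TZVP//B3LYP-D3(BJ)/def2-SVP gives a barrier, counted from the separated molecules, that is 5.6 kcal/mol higher, in electronic energy in the gas phase.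

Last comes a different functional on that basis set. Here the step has a barrier of 9.4 kcal/mol above the separated molecules, in electronic energy at ωB97M-V/def2-TZVP//B3LYP-D3(BJ)/def2-SVP in the gas phase. With it goes a reaction energy of -55.0 kcal/mol between the separate, relaxed molecules of the two sides, in electronic energy at ωB97M-V/def2-TZVP//B3LYP-D3(BJ)/def2-SVP in the gas phase. With B3LYP-D3(BJ)/def2-SVP as the reference, ωB97M-V/def2-TZVP//B3LYP-D3(BJ)/def2-SVP gives a barrier, counted from the separated molecules, that is 5.7 kcal/mol higher, in electronic energy in the gas phase.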